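Notes to self on a fork with one pair of starting structures. On both paths the partners are the nitrone `C/[N+:2]([O-:5])=[CH:4]/c1cccc(C#N)c1` and the terminal alkyne `FC(F)(F)[C:6]#[CH:7]`, and what differs is which alkyne carbon ends up on which end of the nitrone. Reading the labels: N2 bears a methyl group, is bonded to O5 and is double-bonded to C4, and C4 bears a hydrogen and a benzene ring with a cyano group on it. In the alkyne, C6 bears the trifluoromethyl group and C7 bears the hydrogen, with the triple bond C6-C7 between them.

The substituted carbon at carbon path is drawn as `C/[N+:2]([O-:5])=[CH:4]/c1cccc(C#N)c1.FC(F)(F)[C:6]#[CH:7]>>C[N:2]1[O:5][CH:7]=[C:6](C(F)(F)F)[C@@H:4]1c1cccc(C#N)c1`. Two bonds form, C4-C6 and O5-C7, and the trifluoromethyl group lands on the ring carbon next to C4. The substituted carbon at oxygen path is drawn as `C/[N+:2]([O-:5])=[CH:4]/c1cccc(C#N)c1.FC(F)(F)[C:6]#[CH:7]>>C[N:2]1[O:5][C:6](C(F)(F)F)=[CH:7][C@@H:4]1c1cccc(C#N)c1`. Again two bonds form, now C4-C7 and O5-C6, and the trifluoromethyl group lands on the ring carbon next to O5. Either way the product is a five-membered ring of N2, O5, C4 and the two alkyne carbons. In both products C4-N2 drops to a single bond and C6-C7 is drawn as a double bond. The two products are isomers: same atoms, different connections.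

What is open? Which of the two paths has the lower barrier, and by how much? How far along is each transition state? On the substituted carbon at carbon path, is C4-C6 or O5-C7 further along at the saddle point? What charge do the two alkyne carbons carry at each saddle point, and which product lies lower in energy?

At each transition state the reacting atoms form a ring of five atoms. By bond order is meant the Wiberg bond order in the IAO basis, by charge the IAO charge, at B3LYP-D3(BJ)/def2-SVP. Now the position of the saddle points along the way from reactants to products: the transition state is early in both paths. Next, the two new bonds of the substituted carbon at carbon path, and how they compare: at the transition state of the substituted carbon at carbon path, O5-C7 and C4-C6 are about equally far along.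

Now the question of height. The setting, unless another is named: electronic energy, ωB97M-V/def2-TZVP//B3LYP-D3(BJ)/def2-SVP, the gas phase, with a barrier measured from the separated molecules. In the calculation, going from the substituted carbon at carbon path to the substituted carbon at oxygen path raises the barrier in electronic energy above the separated molecules at ωB97M-V/def2-TZVP//B3LYP-D3(BJ)/def2-SVP in the gas phase by 1.5 kcal/mol, from 9.5 kcal/mol to 11.0 kcal/mol. The substituted carbon at carbon path is favoured over the substituted carbon at oxygen path, of the paths computed.

What sets the two saddle points apart? Start with what they share, where the forming bonds of the second route are C4-C7 and O5-C6: the two paths are about the same in the mean share of their change in bond order that the two forming bonds have made, the charge on C4, the charge on O5 and the synchronicity, all at the transition state. Next come the alkyne carbons, which swap partners across the fork. The carbon headed for C4 is C6 on the substituted carbon at carbon path and C7 on the substituted carbon at oxygen path. The optimised structure of the one saddle point has a charge of -0.18 e on C6 at the transition state of the substituted carbon at carbon path and a charge of -0.08 e on C7. Its rival has a charge of -0.22 e on C7 at the transition state of the substituted carbon at oxygen path and a charge of -0.05 e on C6.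

Then the products, with the trifluoromethyl group next to C4 on one side of the fork and next to O5 on the other. The reaction energy in electronic energy between the separate, relaxed molecules of the two sides at ωB97M-V/def2-TZVP//B3LYP-D3(BJ)/def2-SVP in the gas phase on the substituted carbon at carbon path, -54.3 kcal/mol, is lower than that on the substituted carbon at oxygen path, -50.7 kcal/mol. One more look at the two barriers: the barrier in electronic energy above the separated molecules at B3LYP-D3(BJ)/def2-SVP in the gas phase on the substituted carbon at oxygen path, 7.1 kcal/mol, is higher than that on the substituted carbon at carbon path, 5.1 kcal/mol.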